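`CO[C:9]1=[C:3](c2ccncc2)[CH2:1][C:5](=O)[O:7][CH2:8]1`

Two bonds have to break, C1-C5 and C8-O7, and I write the step down at once: `CO[C:9]1=[C:3](c2ccncc2)[CH2:1][C:5](=O)[O:7][CH2:8]1>>CO[C:9]([C:3](c1ccncc1)=[CH2:1])=[CH2:8].O=[C:5]=[O:7]`. No pair of separate atoms gets joined. I read the reactant next. It has a six-membered ring with the ester group built into it. C9 carries the methoxy group, and C3 carries the pyridine ring. C1-C3 rises to a double bond. C9-C8 rises to a double bond. C3-C9 drops to a single bond. O7-C5 rises to a double bond. C5 leaves with both its oxygens, and C1, C3, C9 and C8 remain as a chain of four carbons in the diene `C=C(OC)C(=C)c1ccncc1`. The step drawn here, read from left to right, is a retro-hetero-Diels-Alder loss of carbon dioxide from a 3,6-dihydro-2-pyranone to a diene.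

Now my questions. How high is the saddle point of this step? From which zero do I count it? Does the number move when I change the level? Does it move with the medium? I take them in turn.

I fix my convention here: barriers are counted from the reactant at its lowest located minimum; unless something else is named they are given in electronic energy, in the gas phase, at ωB97M-V/def2-TZVP//B3LYP-D3(BJ)/def2-SVP. For this step the calculation gives a barrier of 44.1 kcal/mol in electronic energy above the reactant at its lowest located minimum at ωB97M-V/def2-TZVP//B3LYP-D3(BJ)/def2-SVP in the gas phase. I have one molecule on the left, so there is no pair of partners to separate. The saddle point then carries a barrier of 43.8 kcal/mol in electronic energy above the minimum at the reactant end of the path at ωB97M-V/def2-TZVP//B3LYP-D3(BJ)/def2-SVP in the gas phase.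

Now I hold the geometries still and swap the energy method. The barrier in electronic energy above the reactant at its lowest located minimum in the gas phase, always with the saddle point and the minima on both sides as optimised at B3LYP-D3(BJ)/def2-SVP, comes to 38.0 kcal/mol at B3LYP-D3(BJ)/def2-SVP, 37.9 kcal/mol at B3LYP/6-31G(d), 47.4 kcal/mol at M06-2X/6-31G(d), 43.2 kcal/mol at ωB97X-D/def2-TZVP and 44.1 kcal/mol at ωB97M-V/def2-TZVP. I go through the shifts one at a time. Here set against B3LYP-D3(BJ)/def2-SVP, B3LYP/6-31G(d)//B3LYP-D3(BJ)/def2-SVP moves the barrier, counted from the reactant at its lowest located minimum, by 0.1 kcal/mol, which counts as about the same, both in electronic energy in the gas phase. Next, set against B3LYP-D3(BJ)/def2-SVP, M06-2X/6-31G(d)//B3LYP-D3(BJ)/def2-SVP raises the barrier, counted from the reactant at its lowest located minimum, by 9.4 kcal/mol, both in electronic energy in the gas phase. And set against B3LYP-D3(BJ)/def2-SVP, ωB97X-D/def2-TZVP//B3LYP-D3(BJ)/def2-SVP raises the barrier, counted from the reactant at its lowest located minimum, by 5.2 kcal/mol, both in electronic energy in the gas phase.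

The medium is the last thing I change. Four continuum settings remain, and I take them one by one. Here going from the gas phase to a conductor-like polarizable continuum model of acetonitrile at B3LYP-D3(BJ)/def2-SVP, in electronic energy, lowers the barrier, counted from the reactant at its lowest located minimum, by 1.9 kcal/mol. Then going from the gas phase to the SMD (solvation model based on density) continuum model of acetonitrile at B3LYP-D3(BJ)/def2-SVP, in electronic energy, moves the barrier, counted from the reactant at its lowest located minimum, by 0.9 kcal/mol, which counts as about the same. Next, going from the gas phase to a conductor-like polarizable continuum model of toluene at B3LYP-D3(BJ)/def2-SVP, in electronic energy, moves the barrier, counted from the reactant at its lowest located minimum, by 1.0 kcal/mol, which counts as about the same. Finally, going from the gas phase to the SMD (solvation model based on density) continuum model of toluene at B3LYP-D3(BJ)/def2-SVP, in electronic energy, moves the barrier, counted from the reactant at its lowest located minimum, by 0.2 kcal/mol, which counts as about the same.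

Where does the step lead? The step ends with a -6.8 kcal/mol reaction energy in electronic energy between the minima at the two ends of the path at ωB97M-V/def2-TZVP//B3LYP-D3(BJ)/def2-SVP in the gas phase. The path shows a -6.3 kcal/mol reaction energy in electronic energy between the minima at the two ends of the path at B3LYP-D3(BJ)/def2-SVP in the gas phase.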